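Look at what is drawn. In `[CH2:9]=[S+:5][O-:7]` the chain runs from C9, a methylene end, through S5, drawn as the positive centre, to O7, drawn as the negative end. In `O=[N+]([O-])c1ccc([C:1]#[CH:4])cc1` the two alkyne carbons carry different groups: C1 bears the para-nitrophenyl ring, and C4 bears a single hydrogen.

What can these two partners do? C9 and O7 must each bond to an alkyne carbon, and a ring of five atoms closes through S5. You have two ways of pairing them. In one, C9-C1 and O7-C4 form; this is the substituted carbon at carbon path, and it ends in `O=[N+]([O-])c1ccc([C:1]2=[CH:4][O:7][S:5][CH2:9]2)cc1`. In the other, C9-C4 and O7-C1 form; this is the substituted carbon at oxygen path, and it ends in `O=[N+]([O-])c1ccc([C:1]2=[CH:4][CH2:9][S:5][O:7]2)cc1`. On both paths C9-S5 drops to a single bond, and the alkyne triple bond becomes the ring double bond.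

Which pairing would you pick from the structures alone? The forecaster reasoned that the nitro group would leave the alkyne electron-poor, with the filled orbital of the dipole reaching into the empty orbital of the alkyne. It reasoned that this empty orbital should be polarised toward C4. The forecaster judged that C9 would be the softer and more nucleophilic end of the dipole, and that O7 would hold its electrons tightly. The natural first contact should then be C9 reaching for C4, with O7 closing on C1 in its wake. The forecaster argued that the nitrophenyl ring could support an electron deficiency arising on C1 in that pairing, while the bare C4 would have no such support in the rival pairing, but it mistook the sign: nucleophilic attack at C4 would build up negative charge on C1, which is what this acceptor ring stabilises. The forecaster expected that the substituted carbon at oxygen path would have the lower barrier, and it guessed a size for the gap.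

The level is ωB97M-V/def2-TZVP//B3LYP-D3(BJ)/def2-SVP in the gas phase and the energies are given in electronic energy, unless something else is named; a barrier is counted from the separated molecules. Now the two barriers. The blind forecast that the substituted carbon at oxygen path would have the lower barrier holds: the barrier in electronic energy above the separated molecules at ωB97M-V/def2-TZVP//B3LYP-D3(BJ)/def2-SVP in the gas phase on the substituted carbon at carbon path, 23.1 kcal/mol, is higher than that on the substituted carbon at oxygen path, 20.1 kcal/mol. On the size of the gap, the blind forecast of 3.0 kcal/mol for the gap by which the substituted carbon at oxygen path would lie below the other, both barriers taken in electronic energy above the separated molecules at ωB97M-V/def2-TZVP//B3LYP-D3(BJ)/def2-SVP in the gas phase, came out exactly right, which counts as a hit.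

What do the two saddle points look like? Bond orders are Wiberg bond orders in the IAO basis and charges are IAO charges, at B3LYP-D3(BJ)/def2-SVP. The transition state is early in both paths. One saddle point has lengths of 2.06 Å for C9-C4 and 2.63 Å for O7-C1 at the transition state of the substituted carbon at oxygen path, and at the transition state of the substituted carbon at oxygen path, O7-C1 is less advanced than C9-C4. The other has lengths of 2.36 Å for C9-C1 and 1.98 Å for O7-C4 at the transition state of the substituted carbon at carbon path.

Put the two paths side by side. The barrier in electronic energy above the separated molecules at ωB97M-V/def2-TZVP//B3LYP-D3(BJ)/def2-SVP in the gas phase of the substituted carbon at carbon path lies 3.0 kcal/mol above that of the substituted carbon at oxygen path. The substituted carbon at oxygen path is favoured over the substituted carbon at carbon path, of the paths computed. For comparison, the barrier in electronic energy above the separated molecules at B3LYP-D3(BJ)/def2-SVP in the gas phase on the substituted carbon at oxygen path, 9.0 kcal/mol, is lower than that on the substituted carbon at carbon path, 12.4 kcal/mol. And the products? The reaction energy in electronic energy between the separate, relaxed molecules of the two sides at ωB97M-V/def2-TZVP//B3LYP-D3(BJ)/def2-SVP in the gas phase on the substituted carbon at oxygen path, -53.3 kcal/mol, is lower than that on the substituted carbon at carbon path, -52.2 kcal/mol.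

Where do the two saddle points differ atom by atom? Begin at the carbon end of the dipole: the charge on C9 at the transition state of the substituted carbon at oxygen path, -0.45 e, and that at the transition state of the substituted carbon at carbon path, -0.44 e, are about the same. At the oxygen end, the charge on O7 at the transition state of the substituted carbon at oxygen path, -0.74 e, is more negative than that at the transition state of the substituted carbon at carbon path, -0.65 e. Does the charge on O7 go along with the barrier here?

In this pair the lower barrier in electronic energy above the separated molecules at ωB97M-V/def2-TZVP//B3LYP-D3(BJ)/def2-SVP in the gas phase goes with the more negative charge on O7 at the transition state.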